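`N#C[c:7]1[cH:2][cH:8]o[cH:4]1.CC(=O)/[CH:9]=[CH:1]/Cl`

Six atoms carry all the change here: C8, C2, C7 and C4 of the furan `N#Cc1ccoc1`, and C1 and C9 of the chloro enone `CC(=O)/C=C/Cl`. At the saddle point these six reacting atoms close into a ring, in the exo arrangement with the enone s-cis. With labels, the whole reaction is `N#C[c:7]1[cH:2][cH:8]o[cH:4]1.CC(=O)/[CH:9]=[CH:1]/Cl>>CC(=O)[C@@H:9]1[C@@H:4]2O[C@@H:8]([CH:2]=[C:7]2C#N)[C@H:1]1Cl`.

Reading the drawn structures, C8-C1 forms and C4-C9 forms, which ties the two carbons next to the furan oxygen to the two alkene carbons. C8-C2 drops to a single bond, C7-C4 drops to a single bond, and C1-C9 drops to a single bond. C2-C7 rises to a double bond, and C7 keeps its cyano group. C1 carries the chlorine and C9 the acetyl group. The oxygen stays where it was and ends up as the bridge across the new ring in `CC(=O)[C@H]1[C@H](Cl)[C@@H]2C=C(C#N)[C@H]1O2`.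

The saddle point and the minima on both sides of it were optimised at B3LYP-D3(BJ)/def2-SVP, and every other level is a single point on those geometries. What a bench chemist wants to know is plain enough. How high is the barrier at each of these levels? How much energy does the reaction release at each? And how many kilocalories separate each of the other levels from the geometry's own?

One convention comes ahead of the energies: unless something else is named, an energy here is an electronic energy at B3LYP-D3(BJ)/def2-SVP in the gas phase, and a barrier is counted from the separated molecules. For the climb from furan and enone to this saddle point, on the geometries optimised at B3LYP-D3(BJ)/def2-SVP, the saddle point's and those of the minima on both sides, the barrier in electronic energy above the separated molecules in the gas phase comes to 18.0 kcal/mol at B3LYP-D3(BJ)/def2-SVP, 21.7 kcal/mol at B3LYP-D3(BJ)/def2-TZVP, 21.3 kcal/mol at ωB97X-D/6-311+G(d,p) and 20.4 kcal/mol at ωB97X-D/def2-SVP.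

Next the reaction energies, in the same order of levels. The geometry's own level gives a -9.0 kcal/mol reaction energy in electronic energy between the separate, relaxed molecules of the two sides at B3LYP-D3(BJ)/def2-SVP in the gas phase. With the second basis set on the same functional comes a -4.5 kcal/mol reaction energy in electronic energy between the separate, relaxed molecules of the two sides at B3LYP-D3(BJ)/def2-TZVP//B3LYP-D3(BJ)/def2-SVP in the gas phase. The calculation then finds a -13.4 kcal/mol reaction energy in electronic energy between the separate, relaxed molecules of the two sides at ωB97X-D/6-311+G(d,p)//B3LYP-D3(BJ)/def2-SVP in the gas phase. The fourth value is a -14.2 kcal/mol reaction energy in electronic energy between the separate, relaxed molecules of the two sides at ωB97X-D/def2-SVP//B3LYP-D3(BJ)/def2-SVP in the gas phase.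

Now the shifts in the barrier, level by level. Set against B3LYP-D3(BJ)/def2-SVP, B3LYP-D3(BJ)/def2-TZVP//B3LYP-D3(BJ)/def2-SVP raises the barrier, counted from the separated molecules, by 3.7 kcal/mol, both in electronic energy in the gas phase. Set against B3LYP-D3(BJ)/def2-SVP, ωB97X-D/6-311+G(d,p)//B3LYP-D3(BJ)/def2-SVP raises the barrier, counted from the separated molecules, by 3.4 kcal/mol, both in electronic energy in the gas phase. Set against B3LYP-D3(BJ)/def2-SVP, ωB97X-D/def2-SVP//B3LYP-D3(BJ)/def2-SVP raises the barrier, counted from the separated molecules, by 2.4 kcal/mol, both in electronic energy in the gas phase.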